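In the step `C/[N:1]=[C:6](\N)[CH:5](N)[C:3]#N>>C[N:1]([C:3]#N)/[C:6](N)=[CH:5]\N`, the bond to be made is N1-C3 and the bond to be broken is C5-C3. The steps of its class are taken from two public data sets and computed anew: those in which the same pattern of bonds between the same elements forms, breaks and changes in order.

The reactant is an open-chain amidine. N1 carries a methyl group and is joined by a double bond to C6. C6 bears an amino group and is bonded to C5, a saturated carbon. C5 carries one hydrogen, a second amino group and the cyano group, whose carbon is C3. C3 is tied by a triple bond to its nitrogen, and that triple bond is drawn on both sides of the arrow. N1 and C5 are not bonded to each other in the reactant: each is bonded to C6, which makes N1, C6 and C5 a chain of three atoms, and the cyano carbon stands on the C5 end of that chain. The drawn structures hold no ring and no formal charge, and the two sides of the arrow contain the same atoms. At the saddle point the reacting atoms N1, C3, C5 and C6 form a ring of four atoms. In the product, N1-C3 is the new bond, and N1 bears the methyl group, the cyano group and C6 through three single bonds. C6-N1 drops to a single bond and C5-C6 rises to a double bond. This double bond joins C6, which keeps its amino group, to C5, which now bears only its hydrogen and its amino group besides C6.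

Both barriers are electronic energies in the gas phase, counted from the minimum at the reactant end of the path, on geometries from B3LYP-D3(BJ)/def2-SVP. This step's barrier reads 67.0 kcal/mol at M06-2X/def2-TZVP and 66.9 kcal/mol at ωB97M-V/def2-TZVP, a move by -0.1 kcal/mol. Among the 282 steps of its class computed alike the median move is -0.1 kcal/mol; between -0.8 kcal/mol and +1.0 kcal/mol lie eight of ten: this step lies inside that span. The class's median move, -0.1 kcal/mol, is small: what counts on a next step of this class computed alike is the allowance: the barrier at M06-2X/def2-TZVP with the median added came within 1.1 kcal/mol of the barrier at ωB97M-V/def2-TZVP in eight of ten or more of these steps. On this step itself 67.0 kcal/mol with the median added gives 66.9 kcal/mol, 0.0 kcal/mol from the 66.9 kcal/mol at ωB97M-V/def2-TZVP: within that allowance; with nothing added the two barriers lie 0.1 kcal/mol apart; this step is itself among the 282 steps counted.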